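A: In `CS[C:4](=[S:3])[O:5][c:8]1ccccc1[N+](=O)[O-]>>CS[C:4]([S:3][c:8]1ccccc1[N+](=O)[O-])=[O:5]`, C8-S3 has to form and C8-O5 has to break. The step drawn here, read from left to right, is a 1,3 shift of an aryl group from oxygen to sulfur in O-aryl thiono compounds.

B: Which atom changes partner, and what else changes around those two bonds?

A: C8 is the ring carbon that changes partner. It is bonded to O5 on the left side and to S3 on the right side, while O5 and S3 both stay on C4. As drawn, C4-S3 drops to a single bond and O5-C4 rises to a double bond. C4 also bears a methylthio group through its sulfur, and the ring carbon next to C8 carries a nitro group.

B: So S3 has to reach C8 while O5 departs from it. How long are those two bonds at the saddle point?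

A: The optimised transition state has 2.17 Å for C8-S3 and 1.76 Å for C8-O5 at the transition state. For comparison, the calculation has C8-O5 measuring 1.37 Å at the reactant end of the path and C8-S3 measuring 1.78 Å at the product end of the path. For what comes next, by bond order is meant the Wiberg bond order in the IAO basis, by charge the IAO charge, at B3LYP-D3(BJ)/def2-SVP.

B: How far has each bond come, then?

A: C8-S3 stands at 60% of its change in bond order at the transition state, and C8-O5 stands at 49% of its change in bond order. Around C4, the same structure carries O5-C4 with a bond order of 1.39 and C4-S3 with a bond order of 1.31.

B: Where does that place the saddle point between reactant and product?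

A: This is a central transition state, and the path runs in one stage. The step has a synchronicity of 0.90 at the transition state.

B: Which way does charge move on the two reacting heteroatoms attached to C4?

A: On the sulfur, the calculation places a charge of -0.15 e on S3 at the reactant end of the path and a charge of 0.06 e on S3 at the transition state. On the oxygen, it places a charge of -0.28 e on O5 at the reactant end of the path and a charge of -0.34 e on O5 at the transition state.

B: And what motion carries the molecule across the saddle point?

A: The structure has a single imaginary frequency of 570i cm-1. Of the stretching of the two forming and breaking bonds in the imaginary mode, C8-O5 makes up 79%.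

B: How high is the climb, and where does the step end?

A: The setting, unless another is named: electronic energy, ωB97X-D/def2-TZVP//B3LYP-D3(BJ)/def2-SVP, the gas phase, with a barrier measured from the reactant at its lowest located minimum. The climb comes out as a 36.6 kcal/mol barrier above the reactant at its lowest located minimum, in electronic energy at ωB97X-D/def2-TZVP//B3LYP-D3(BJ)/def2-SVP in the gas phase. The step closes with a reaction energy of -14.4 kcal/mol between the reactant and the product, each at its lowest located minimum, in electronic energy at ωB97X-D/def2-TZVP//B3LYP-D3(BJ)/def2-SVP in the gas phase.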